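On first seeing the two structures, the forecaster thought of a four-ring closure between two polarised double bonds, and it reasoned that such a closure would not go symmetrically. Before retelling the rest I want the atoms straight for my own later reading.

The reaction is `[H]/[N:8]=[C:5](/C)N.N[CH:4]=[O:6]>>C[C:5]1(N)[O:6][CH:4](N)[NH:8]1`. For the names, partner A is `N[CH:4]=[O:6]`, which bears C4 and O6, and partner B is `[H]/[N:8]=[C:5](/C)N`, which bears C5 and N8. Two new bonds are needed: N8-C4 forms and C5-O6 forms. That puts C4, O6, C5 and N8 into a ring of four atoms, with an amino group on C4 and both a methyl and an amino group on C5. As drawn, C4-O6 drops to a single bond and C5-N8 drops to a single bond.

Now the forecast. The forecaster reasoned that N8 should act as the nucleophile, since it would have a lone pair and a push from the neighbouring amino group. It thought that C4 would be the electrophilic end, and it thought that the amino group on C4 would temper this. So the forecaster expected the bond from N8 to C4 to be close to made at the saddle point, like an addition to a carbonyl group. The oxygen was expected to close onto C5 only afterwards, so that this contact should still be long. On the energy side, the forecaster argued that both partners would give up their delocalisation on going into a small saturated ring, and it concluded that the product should lie above the starting molecules. From such a climb the forecaster inferred that the transition state would look like the product, that is, late. With no solvent and no proton shuttle to help, the forecaster expected a high barrier.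

Next, what the calculation gives, geometry to begin with. The saddle point has 1.59 Å for N8-C4 and 2.16 Å for C5-O6 at the transition state, and for reference the finished ring has N8-C4 at 1.46 Å at the product end of the path and C5-O6 at 1.46 Å. A note on definitions that I will need again: the charges are IAO charges and the bond orders are of Wiberg's kind, in the IAO basis, at B3LYP-D3(BJ)/def2-SVP. On the two new bonds, the bond order of N8-C4 at the transition state, 0.75, is larger than that of C5-O6, 0.19. Counted as progress, N8-C4 has made 76% of its change in bond order at the transition state, while C5-O6 has made 22% of its change in bond order. For the pair, the two forming bonds have made 49% of their change in bond order on average. As for the course of the path, the path has a single stage, and along the path C5-O6 lags behind N8-C4. The flow of charge is worth noting as well: partner B has given up 0.44 e of charge at the transition state. On the oxygen the calculation gives O6 with a charge of -0.49 e at the reactant end of the path and then O6 with a charge of -0.72 e at the transition state.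

Now the energies, with the convention stated once: what follows is electronic energy at ωB97M-V/def2-TZVP on geometries from B3LYP-D3(BJ)/def2-SVP in the gas phase wherever nothing else is named, with each barrier counted from the separated molecules. The calculation gives a 34.7 kcal/mol barrier in electronic energy above the separated molecules at ωB97M-V/def2-TZVP//B3LYP-D3(BJ)/def2-SVP in the gas phase. Checking how this depends on the functional, the same saddle point gives a barrier in electronic energy above the separated molecules in the gas phase of 35.5 kcal/mol at B3LYP-D3(BJ)/def2-SVP, 36.3 kcal/mol at M06-2X/def2-TZVP and 34.7 kcal/mol at ωB97M-V/def2-TZVP. Splitting the cost between the two molecules, the electronic distortion energy of partner A at B3LYP-D3(BJ)/def2-SVP in the gas phase, 35.6 kcal/mol, is larger than that of partner B, 8.5 kcal/mol. Set against this, the calculation gives an electronic interaction energy of -8.7 kcal/mol between the two distorted partners at the transition state at B3LYP-D3(BJ)/def2-SVP in the gas phase.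

The verdicts, item by item. On the bond from nitrogen: the blind forecast of 1.65 Å for N8-C4 at the transition state came out 0.06 Å too long, which counts as a hit. On the bond from oxygen: the forecast of 2.05 Å for C5-O6 came out 0.11 Å too short, which counts as a hit. On where the saddle point sits along the path: the blind forecast that the transition state would be late does not hold: the transition state is central. On the height: the blind forecast of 38.0 kcal/mol for the barrier in electronic energy above the separated molecules at ωB97M-V/def2-TZVP//B3LYP-D3(BJ)/def2-SVP in the gas phase came out 3.3 kcal/mol too high.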